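I have this drawn in front of me, `O=[C:6]=[C:2](F)F.CC(C)(C(F)(F)F)[C:8]#[CH:5]>>CC(C)(C(F)(F)F)[C:8]1=[CH:5][C:6](=O)[C:2]1(F)F`: which bonds change first on the way to the product, and how high is the climb?

Let us begin with what the drawing shows, and keep the energies for the end. Partner A is `O=[C:6]=[C:2](F)F`, which bears C2 and C6, and partner B is `[CH:5]#[C:8]C(C)(C)C(F)(F)F`, which bears C5 and C8. In partner A, C2 carries two fluorine atoms and a double bond to C6, and C6 carries the oxygen atom through a second double bond. In partner B, C5 carries a single hydrogen atom, while C8 carries a carbon bearing two methyl groups and a trifluoromethyl group. So the two reacting carbons of each partner carry different groups.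

The step drawn here, read from left to right, is a [2+2] cycloaddition of a ketene with an alkyne to a cyclobutenone.

Two bonds form, C2-C8 and C6-C5. C2-C6 drops to a single bond, and C5-C8, triple as drawn, is a double bond in the product. The product holds a four-membered ring. The oxygen atom stays on C6, and both fluorine atoms stay on C2.

That leaves some open questions. Do the two new bonds grow in step, or does one of them run ahead? Where between the two ends of the path does the saddle point lie? Which partner gives electrons to the other?

Take the geometry. The optimised saddle point has C2-C8 at 2.80 Å and C6-C5 at 1.95 Å at the transition state. For comparison, the product has C2-C8 measuring 1.52 Å at the product end of the path and C6-C5 measuring 1.49 Å.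

Now for a second measure. Charges are IAO charges and bond orders are Wiberg bond orders in the IAO basis, at B3LYP-D3(BJ)/def2-SVP. The saddle-point structure has C2-C8 with a bond order of 0.09 at the transition state and C6-C5 with a bond order of 0.36. How far has each new bond come? C2-C8 has covered 9% of the way to its product bond order, and C6-C5 has covered 34% of the way to its product bond order. On the sequence you asked about, along the path C6-C5 changes before C2-C8. The path runs in two stages through a single transition state, with no minimum between them. As for the place on the path, on average the two forming bonds stand at 22% of their change in bond order at the transition state, and the saddle point is early.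

What does the motion across the saddle point involve? The structure has a single imaginary frequency of 340i cm-1, and C6-C5 makes up 96% of the stretching of the two forming bonds in the imaginary mode.

Now the electrons. The frontier orbitals offer two pairings, and the gap from the HOMO of partner B to the LUMO of partner A at B3LYP-D3(BJ)/def2-SVP, 5.0 eV, is smaller than the gap from the HOMO of partner A to the LUMO of partner B at B3LYP-D3(BJ)/def2-SVP, 7.3 eV. As for the flow of charge, partner B has given up 0.22 e of charge at the transition state.

Only now comes the height of the climb. Here the level is ωB97M-V/def2-TZVP//B3LYP-D3(BJ)/def2-SVP in the gas phase, energies are told in electronic energy and a barrier is measured from the separated molecules, save where something else is named. The calculation gives a barrier of 7.2 kcal/mol at ωB97M-V/def2-TZVP//B3LYP-D3(BJ)/def2-SVP in the gas phase, in electronic energy, above the separated molecules.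

And where does the step end? The calculation places that end at a reaction energy of -74.4 kcal/mol at ωB97M-V/def2-TZVP//B3LYP-D3(BJ)/def2-SVP in the gas phase, in electronic energy, between the separate, relaxed molecules of the two sides.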